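Let us begin at the board with what sits on the reacting atoms. In the ring of `O=c1[cH:9][cH:5][cH:7][cH:2]o1`, C2 carries the ring oxygen and C9 is bonded to the carbonyl carbon, with C7 and C5 lying between them. In `[CH2:8]=[CH:6]F`, C6 carries the fluorine and C8 is a methylene end. Drawn in full, the reaction is `O=c1o[cH:2][cH:7][cH:5][cH:9]1.F[CH:6]=[CH2:8]>>O=C1O[C@@H:2]2[CH:7]=[CH:5][C@H:9]1[CH2:8][C@H:6]2F`. The step drawn here, read from left to right, is a Diels-Alder reaction of a 2-pyrone with an alkene. Two bonds form, C9-C8 and C2-C6. As drawn, C5-C7 rises to a double bond, while C9-C5, C7-C2 and C8-C6 each drop to a single bond.

What would a forecaster make of these structures? The forecaster reasoned that the fluorine would pull density from C6 through the bonds and push lone-pair density onto C8. It reasoned that C8 would be the more nucleophilic end of the alkene, and, mistakenly, that the carbonyl group would activate C9; that group in fact makes C2 the electrophilic end of the diene. The forecaster expected C6 to pay a price for its fluorine on closing onto C2, and it expected the neighbouring oxygen to deactivate C2. From this, C9-C8 should change before C2-C6. The forecaster assumed that the second bond would complete on the downhill slope with no intermediate, so the path should run in one stage. The barrier should reflect a weakly activated alkene meeting a ring that would give up some stabilization. The forecaster judged the partners to be poorly matched electronically, so the transition state should be central in bond development.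

Now we turn to the calculation. The setting, unless another is named: electronic energy, B3LYP-D3(BJ)/def2-SVP, the gas phase, with a barrier measured from the complex of the two partners. By bond order is meant the Wiberg bond order in the IAO basis. We keep our eyes on the pairs C9 and C8, C2 and C6. Once 25% of the stretch of the path in which the bonds change lies behind, the electronic energy at B3LYP-D3(BJ)/def2-SVP in the gas phase has come to 18.1 kcal/mol above the complex of the two partners; C9-C8 measures 2.44 Å (bond order 0.15), C2-C6 measures 2.36 Å (0.16).

Where does the transition state lie? The transition state is reached at 46% of the stretch of the path in which the bonds change. How high does that saddle stand? The calculation gives a barrier of 25.6 kcal/mol above the complex of the two partners, in electronic energy at ωB97M-V/def2-TZVP//B3LYP-D3(BJ)/def2-SVP in the gas phase. Along the path itself we have a barrier of 22.8 kcal/mol above the complex of the two partners, in electronic energy at B3LYP-D3(BJ)/def2-SVP in the gas phase. The blind forecast of 23.0 kcal/mol for the barrier in electronic energy above the complex of the two partners at B3LYP-D3(BJ)/def2-SVP in the gas phase lies 0.2 kcal/mol over the calculated value and counts as a hit. On the character of that saddle point, the blind forecast that the transition state would be central does not hold: at the transition state the two forming bonds stand, on average, at 39% of their change in bond order; under 40% counts as early and over 60% as late, so it is early; the per cent of the stretch measures something else, the place on the way.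

How do C9-C8 and C2-C6 pace each other along the stretch? C9-C8 reaches half of its change at 54% of the stretch of the path in which the bonds change, and C2-C6 reaches half of its change at 51% of that stretch. The blind forecast that C9-C8 would change before C2-C6 along the path stays open: the calculation does not settle it.

Once more we read C9-C8 and C2-C6. Once 50% of the stretch of the path in which the bonds change lies behind, the electronic energy at B3LYP-D3(BJ)/def2-SVP in the gas phase has come to 22.5 kcal/mol above the complex of the two partners; C9-C8 measures 2.21 Å (bond order 0.43), C2-C6 measures 2.10 Å (0.46). The path goes on beyond the point at 50% of that stretch: the energy there is still 44.1 kcal/mol above the minimum at the product end of the path. The calculation finds a -21.6 kcal/mol reaction energy between the minima at the two ends of the path, in electronic energy at B3LYP-D3(BJ)/def2-SVP in the gas phase.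

And the shape of the path as a whole? The blind forecast that the path would run in one stage holds: the path has a single stage.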